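A: Start with the reactant as drawn, `C[C:9](=[C:8]=O)[CH:2](C)C`. C9 carries one methyl group and is doubly bonded to C8, which in turn is doubly bonded to oxygen. C9 is also joined to C2, and C2 bears two methyl groups and the hydrogen H2.

B: And the product?

A: `C[CH:9]1[C:8](=O)[C:2]1(C)C`, a three-membered ring made of C9, C8 and C2, with the oxygen still on C8. C2-C8 forms, and that closes the ring. C2-H2 breaks and C9-H2 forms, so the hydrogen moves to the neighbouring carbon. With labels the step is `C[C:9](=[C:8]=O)[CH:2](C)C>>C[CH:9]1[C:8](=O)[C:2]1(C)C`.

B: How many reacting atoms does the transition state tie up?

A: C2, H2, C9 and C8 form a ring of four atoms there.

B: Before any number, what would one say from the structures alone?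

A: A forecaster who saw only the structures expected a large barrier. The forecaster reasoned that moving a hydrogen across a cramped ring that has almost closed would be geometrically awkward. It thought the product would lie above the reactant, so the transition state should sit toward the product side. The forecaster pictured C2 reaching C8 as the opening event, and it expected H2 to leave C2 only afterwards. It reasoned that the breaking of C2-H2 would run ahead of the making of C9-H2. To the forecaster that sequence should give two recognisable stages through one saddle.

B: Then set the conventions and walk the path.

A: For the energies, unless something else is named, an energy here is an electronic energy at B3LYP-D3(BJ)/def2-SVP in the gas phase, and a barrier is counted from the minimum at the reactant end of the path. For the bonds, bond orders are Wiberg bond orders in the IAO basis.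

B: Take a point in the middle of the stretch. What do the ring-closing carbons and the hydrogen show there?

A: In the calculation, at 51% of the stretch of the path in which the bonds change the electronic energy at B3LYP-D3(BJ)/def2-SVP in the gas phase is 61.8 kcal/mol above the minimum at the reactant end of the path, with C9-H2 at 1.95 Å (bond order 0.05), C2-C8 at 1.68 Å (0.66), C2-H2 at 1.10 Å (0.87).

B: Next I want to look at H2 between its two carbons at the top of the profile.

A: The optimised saddle point is that place: at 82% of that stretch the energy is 68.5 kcal/mol, with C9-H2 at 1.38 Å (bond order 0.38), C2-C8 at 1.53 Å (0.87), C2-H2 at 1.25 Å (0.53).

B: So where on the path is the top?

A: Counted along the bond changes, the transition state comes at 82% of the stretch of the path in which the bonds change. On the character of that saddle point, the blind forecast that the transition state would be late does not hold: judged by how far the bond changes have come, the transition state is central.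

B: How high is the climb?

A: The path's own level yields a barrier of 68.5 kcal/mol in electronic energy above the minimum at the reactant end of the path at B3LYP-D3(BJ)/def2-SVP in the gas phase. A single point on the same geometry gives a barrier of 68.2 kcal/mol in electronic energy above the minimum at the reactant end of the path at ωB97M-V/def2-TZVP//B3LYP-D3(BJ)/def2-SVP in the gas phase.

B: And set against the number proposed from the structures?

A: The blind forecast of 58.0 kcal/mol for the barrier in electronic energy above the minimum at the reactant end of the path at B3LYP-D3(BJ)/def2-SVP in the gas phase came out 10.5 kcal/mol too low.

B: Which of the bonds moves when? Begin with the ring closure and the bond that releases the hydrogen.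

A: As for those two, along the path C2-C8 changes before C2-H2. The same question for the bond that receives the hydrogen: along the path C9-H2 lags behind C2-C8.

B: Where does the ring-closing bond pass its midpoint?

A: By the computed bond orders, C2-C8 reaches half of its change at 36% of the stretch of the path in which the bonds change.

B: What about the two bonds to H2 themselves?

A: Regarding that pair, the blind forecast that C2-H2 would change before C9-H2 along the path stays open: the calculation does not settle it.

B: One thing remains, the overall form of the path.

A: Its shape: the forecast that the path would run in two stages does not hold: the path has a single stage.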